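Reactant end of the path, every bond still as drawn on the left: the selenide `C[Se]Cc1ccccc1` and the peracid `CC(=O)OO`. With labels on the reacting atoms, the step as drawn is `C[Se:7]Cc1ccccc1.C[C:1](=[O:6])[O:3][OH:9]>>C[Se@:7](Cc1ccccc1)=[O:9].C[C:1]([OH:6])=[O:3]`.

The step drawn here, read from left to right, is an oxidation of a selenide to the selenoxide by a peracid.

Now read the drawing. Se7 carries a methyl group and a benzyl group. The peracid is a chain: a methyl group on C1, O6 double-bonded to C1, O3 single-bonded to C1, then O9 on O3, and H9 on O9. On the right, O9 sits on Se7 as its third substituent, and the former H9 sits on O6. The new bonds are Se7-O9 and H9-O6. O9-H9 breaks and O9-O3 breaks. O3-C1 rises to a double bond and C1-O6 drops to a single bond. So O9 goes over to Se7, and H9 goes over to O6. Three of the four bonds that form or break have O9 in them, and H9 sits in two. What stays open is where the transition state lies and how these four bonds share out the path.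

Time for numbers. What follows is electronic energy at B3LYP-D3(BJ)/def2-SVP in the gas phase, with each barrier counted from the complex of the two partners, wherever nothing else is named. The bond orders are of Wiberg's kind, in the IAO basis.

Look at O9 and H9 along the path, where the point at 3% of the stretch of the path in which the bonds change has an electronic energy at B3LYP-D3(BJ)/def2-SVP in the gas phase of 6.4 kcal/mol above the complex of the two partners, with 2.58 Å for Se7-O9 (bond order 0.12), 1.82 Å for H9-O6 (0.08), 0.99 Å for O9-H9 (0.76), 1.50 Å for O9-O3 (0.86).

Where does the transition state lie? The transition state comes at 29% of the stretch of the path in which the bonds change. Judged by how far the bond changes have come at the transition state, 21% on average (under 40% early, over 60% late), the transition state is early; the per cent of the stretch says where it lies on the way, which is another measure.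

How high is it? The climb comes out as a barrier of 9.7 kcal/mol above the complex of the two partners, in electronic energy at B3LYP-D3(BJ)/def2-SVP in the gas phase. Beside it stands a barrier of 18.7 kcal/mol above the complex of the two partners, in electronic energy at ωB97M-V/def2-TZVP//B3LYP-D3(BJ)/def2-SVP in the gas phase.

And at that transition state, which bonds have come further? Se7-O9 is further along than H9-O6 at the transition state, and at the transition state, O9-H9 is less advanced than O9-O3.

Then back to O9, with Se7-O9 and O9-O3 as the bonds to look at: the point at 52% of the stretch of the path in which the bonds change has an electronic energy at B3LYP-D3(BJ)/def2-SVP in the gas phase of 7.2 kcal/mol above the complex of the two partners, with 2.09 Å for Se7-O9 (bond order 0.64), 1.70 Å for H9-O6 (0.14), 1.01 Å for O9-H9 (0.72), 2.00 Å for O9-O3 (0.33).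

The path goes on beyond the point at 52% of that stretch: the energy there is still 47.1 kcal/mol above the minimum at the product end of the path. For the step as drawn, the calculation gives a -39.9 kcal/mol reaction energy between the minima at the two ends of the path, in electronic energy at B3LYP-D3(BJ)/def2-SVP in the gas phase.

Do the bonds change together or one after the other? Along the path O9-O3 changes before H9-O6, and along the path Se7-O9 changes before O9-H9. Along the path H9-O6 and O9-H9 change together.

And at what place in the stretch is each bond half changed? O9-O3 is half changed at 37% of the stretch of the path in which the bonds change, and Se7-O9 is half changed at 46% of that stretch. For the two bonds at H9, H9-O6 is half changed at 90% of that stretch, and O9-H9 is half changed at 91% of that stretch.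

The path runs in one stage.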